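What could the forecaster see? It saw the structures, the bonds that change, the level, the medium and what was asked. It saw no number of the calculation. The step as drawn is `FC(F)(F)[C:2]1=[C:5](C(F)(F)F)[C@@:8]2(c3cccc(Cl)c3)O[C@@H:1]1[CH:3]=[CH:9]2>>FC(F)(F)[c:2]1[c:5](C(F)(F)F)[c:8](-c2cccc(Cl)c2)o[cH:1]1.[CH:9]#[CH:3]`.

The step drawn here, read from left to right, is a retro-Diels-Alder loss of an alkyne from a 7-oxanorbornadiene to a furan.

What is there to read off the drawing? In the reactant `FC(F)(F)[C:2]1=[C:5](C(F)(F)F)[C@:8]2(c3cccc(Cl)c3)[CH:9]=[CH:3][C@H:1]1O2` an oxygen bridges C1 and C8. C8 also carries an aryl group with a chlorine on it, and C2 and C5 each carry a trifluoromethyl group. C2 is doubly bonded to C5, and C3 is doubly bonded to C9. The bonds C8-C9 and C1-C3 break. C3 and C9 leave as `C#C`, and the other product is the furan `FC(F)(F)c1coc(-c2cccc(Cl)c2)c1C(F)(F)F`.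

What should the saddle point look like? The forecaster reasoned that the aryl group on C8 would stabilize partial radical or cationic character at that bridgehead. It concluded that C8-C9 would be the longer breaking bond and C1-C3 the shorter. It reasoned that a furan and a small departing molecule would make the step strongly exergonic. The transition state should therefore come early.

How hard should the step be? The forecaster argued that the two trifluoromethyl groups would make the diene fragment electron poor and weaken the adduct toward cycloreversion. It expected this and the entropy of release to bring the barrier under that of a plain hydrocarbon analogue.

How long are the breaking bonds at the saddle point? The path has a single stage. The computed path runs from C8-C9 at 1.55 Å at the reactant end of the path to C8-C9 at 2.19 Å at the transition state. The forecast of 2.22 Å for C8-C9 is 0.03 Å longer than the calculated value and counts as a hit. The other breaking bond runs from C1-C3 at 1.55 Å at the reactant end of the path to C1-C3 at 2.06 Å at the transition state. The forecast of 2.14 Å for C1-C3 is 0.08 Å longer than the calculated value and counts as a hit.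

How far has the bonding changed at that point? The charges are IAO charges and the bond orders are of Wiberg's kind, in the IAO basis, at B3LYP-D3(BJ)/def2-SVP. The breaking bonds carry a bond order of 0.36 for C8-C9 at the transition state and a bond order of 0.43 for C1-C3. The ring carbons have a bond order of 1.24 for C8-C5, a bond order of 1.25 for C2-C1 and a bond order of 1.48 for C5-C2. The departing pair has a bond order of 2.47 for C3-C9. C8-C9 has covered 62% of the way to its product bond order, and C1-C3 has covered 55% of the way to its product bond order. On average the two breaking bonds stand at 59% of their change in bond order. The blind forecast that the transition state would be early does not hold: this is a central transition state.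

What does the step cost? The level is ωB97M-V/def2-TZVP//B3LYP-D3(BJ)/def2-SVP in the gas phase and the energies are given in free energy (harmonic, 1 atm), unless something else is named; a barrier is counted from the reactant at its lowest located minimum. The step as a whole carries a reaction energy of 0.4 kcal/mol in free energy (harmonic, 1 atm) between the separate, relaxed molecules of the two sides at ωB97M-V/def2-TZVP//B3LYP-D3(BJ)/def2-SVP in the gas phase. The blind forecast that the step would be strongly exergonic does not hold at this level.

What does a surrounding medium do to the barrier? Going from the gas phase to the SMD (solvation model based on density) continuum model of acetonitrile at B3LYP-D3(BJ)/def2-SVP, in electronic energy, raises the barrier, counted from the reactant at its lowest located minimum, by 1.2 kcal/mol. For the other medium, going from the gas phase to the SMD (solvation model based on density) continuum model of toluene at B3LYP-D3(BJ)/def2-SVP, in electronic energy, raises the barrier, counted from the reactant at its lowest located minimum, by 1.2 kcal/mol.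

And how high is the barrier itself? Keeping the structures of the saddle point and of the minima on both sides as B3LYP-D3(BJ)/def2-SVP gave them, the barrier in free energy (harmonic, 1 atm) above the reactant at its lowest located minimum in the gas phase is 31.2 kcal/mol at B3LYP-D3(BJ)/def2-SVP, 32.3 kcal/mol at B3LYP/6-31G(d), 30.1 kcal/mol at B3LYP-D3(BJ)/def2-TZVP, 32.9 kcal/mol at M06-2X/6-311+G(d,p) and 36.9 kcal/mol at ωB97M-V/def2-TZVP. The blind forecast of 27.0 kcal/mol for the barrier in free energy (harmonic, 1 atm) above the reactant at its lowest located minimum at ωB97M-V/def2-TZVP//B3LYP-D3(BJ)/def2-SVP in the gas phase lies 9.9 kcal/mol under the calculated value.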